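`[CH:1]#[N+:8][NH-:5].CC(C)[C:2](C)=[CH2:6]`

For the bonds to be made between C1 and C2 and between N5 and C6, and for what has to be given up, start from the drawing: `[CH:1]#[N+:8][NH-:5].CC(C)[C:2](C)=[CH2:6]>>CC(C)[C@:2]1(C)[CH:1]=[N:8][NH:5][CH2:6]1`. As drawn, from left to right, this step is a 1,3-dipolar cycloaddition of a nitrile imine to an alkene. On the left, the smaller partner is a chain of three atoms: C1, carrying one hydrogen, is triple-bonded to N8, which bears the formal plus charge, and N5, carrying one hydrogen, bears the formal minus charge. The other partner is an alkene whose terminal methylene, C6, is double-bonded to C2, and C2 carries a methyl group and an isopropyl group. On the right stands one neutral molecule with a five-membered ring of C2, C1, N8, N5 and C6. C1-C2 forms, and N5-C6 forms. No drawn connection breaks outright: C1-N8 drops to a double bond, and C2-C6 drops to a single bond. C2 now has four carbon neighbours and is drawn as a stereocentre of one configuration. Both levels are run on one set of geometries, from B3LYP-D3(BJ)/def2-SVP; the comparison is of electronic energies in the gas phase; each reaction energy is taken between the separate, relaxed molecules of the two sides. The reaction energy of this step is -60.1 kcal/mol at B3LYP-D3(BJ)/def2-SVP, -65.5 kcal/mol at ωB97M-V/def2-TZVP: the reaction energy shifts by -5.4 kcal/mol. Within the class, over 323 counted steps, the median shift is -5.1 kcal/mol and eight of ten fall between -6.4 kcal/mol and -2.9 kcal/mol; this step is among those counted and lies inside that span. For a further step of this class, the reaction energy at ωB97M-V/def2-TZVP is estimated as the one at B3LYP-D3(BJ)/def2-SVP less 5.1 kcal/mol, allowing 2.2 kcal/mol (how far the span above reaches from its median); that margin is on the change of level alone. Worked on this step, -60.1 kcal/mol less 5.1 kcal/mol makes -65.2 kcal/mol; at ωB97M-V/def2-TZVP the calculation gives -65.5 kcal/mol, a gap of 0.3 kcal/mol, inside the margin.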